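The bonds that have to be made and broken, named by their atom labels, can be read from `O=[S:6]1(=O)[CH2:1][CH:9]=[CH:3][C@H:5]1OC(F)(F)F>>O=[S:6]=O.FC(F)(F)O/[CH:5]=[CH:3]/[CH:9]=[CH2:1]`. The step drawn here, read from left to right, is a cheletropic loss of sulfur dioxide from a 3-sulfolene to a diene.

The reactant is a five-membered cyclic sulfone, and its ring runs from S6 through C1, C9, C3 and C5 back to S6. S6 carries two oxo oxygens and is bonded to two ring carbons, C1 and C5. These two carbons differ as drawn. C1 is a methylene carbon with two hydrogens, and its neighbours are S6 and C9. C5 bears one hydrogen and a trifluoromethoxy group, whose oxygen links it to the trifluoromethyl carbon. With S6 and C3 as its other two neighbours, C5 is the one stereocentre of the reactant. C9 and C3 each bear one hydrogen and are joined by the ring's carbon-carbon double bond.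

Two bonds break, C1-S6 and C5-S6. Both belong to the same sulfur atom, which leaves with its two oxygens as sulfur dioxide. The remaining changes lie in three bonds of the carbon chain that already exist: C1-C9 rises to a double bond, C3-C5 rises to a double bond, and C9-C3 drops to a single bond. The new diene is an open chain with a methylene end at C1. At C5 it carries its hydrogen and the trifluoromethoxy group, with that group's oxygen and C9 trans across C3-C5 as drawn.

Barriers from the reactant at its lowest located minimum, in electronic energy, in the gas phase, on geometries optimised at B3LYP-D3(BJ)/def2-SVP. From B3LYP/def2-SVP to B3LYP-D3(BJ)/def2-SVP this step's barrier goes from 15.7 kcal/mol to 16.1 kcal/mol: by +0.4 kcal/mol. The class's own record, 477 steps computed alike: a median move of 0.0 kcal/mol, eight of ten from -1.0 kcal/mol to +1.1 kcal/mol: this step lies inside that span. Between B3LYP/def2-SVP and B3LYP-D3(BJ)/def2-SVP the class's median move is small, 0.0 kcal/mol: on a next step of this class computed alike it is the allowance that counts: 1.1 kcal/mol around the barrier at B3LYP/def2-SVP with the median added, as in eight of ten or more of these steps. For this step too the sum came within the allowance: 15.7 kcal/mol, 0.4 kcal/mol from its barrier at B3LYP-D3(BJ)/def2-SVP. This step's barrier is better taken from ωB97M-V/def2-TZVP, which on the same geometries gives 30.3 kcal/mol.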